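How high is the barrier of this ring closure, and what should I allow for on a next step of the same kind?

Start with the groups around the reacting atoms in the step as drawn: `COc1ccc([N+:8]([CH-:1][C:4](C)=[CH2:5])=[CH2:2])cc1>>COc1ccc([N:8]2[CH:1]=[C:4](C)[CH2:5][CH2:2]2)cc1`. As drawn, from left to right, this step is a 1,5-electrocyclisation of a C-vinyl azomethine ylide. The reactant is an open chain of five atoms: C2, N8, C1, C4 and C5. N8 carries the formal positive charge and the para-methoxyphenyl group, and a double bond joins it to C2, a methylene end. A single bond joins N8 to C1, which carries the formal negative charge and one hydrogen. C1 is bonded to C4, which bears a methyl group and is joined by a double bond to C5, the other methylene end. C2 and C5 each bear only hydrogens beyond the chain. One new bond forms, C2-C5, and it closes a five-membered ring of N8, C1, C4, C5 and C2 that has no formal charges. In the same step, C1-C4 rises to a double bond, and N8-C2 and C4-C5 each drop to a single bond. C2 and C5 are now ring methylene groups.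

Geometries from B3LYP-D3(BJ)/def2-SVP; on them electronic energies in the gas phase, barriers from the reactant at its lowest located minimum. The barrier of this step: 9.0 kcal/mol at B3LYP/def2-SVP; 8.4 kcal/mol at B3LYP-D3(BJ)/def2-SVP; the move, -0.6 kcal/mol. For that change the class's median is -0.5 kcal/mol over 102 steps computed alike; eight of ten lie between -1.0 kcal/mol and +0.1 kcal/mol; this step lies inside that span. The class's median move is small, -0.5 kcal/mol, so it is the allowance that counts; take the barrier at B3LYP/def2-SVP of a next step computed alike and add the median of its class; the barrier at B3LYP-D3(BJ)/def2-SVP should lie within 0.6 kcal/mol of that: the sum lay that near in eight of ten or more of the steps counted. Left as it stands, this step's 9.0 kcal/mol at B3LYP/def2-SVP lies 0.6 kcal/mol from its barrier at B3LYP-D3(BJ)/def2-SVP; once the median is added the distance is 0.1 kcal/mol (the sum: 8.5 kcal/mol): within the allowance. This step belongs to the 102 steps counted.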